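`C[N:9]1[C:8](=[O:3])[C:1](=[O:2])[CH:4]=[C:6]1c1ccco1`

A methyl group sits on N9, a furan ring on C6 and one hydrogen on C4 in the reaction `C[N:9]1[C:8](=[O:3])[C:1](=[O:2])[CH:4]=[C:6]1c1ccco1>>C/[N:9]=[C:6](\c1ccco1)[CH:4]=[C:1]=[O:2].[C-:8]#[O+:3]`, and the ring of N9 also holds the two neighbouring carbonyl carbons C8 and C1. The step drawn here, read from left to right, is a loss of carbon monoxide from a pyrrole-2,3-dione to an imidoylketene. The reactant is a single five-membered ring of N9, C8, C1, C4 and C6, with the furan ring attached to it as a substituent. N9 is bonded to C8, to C6 and to its methyl group, and it bears no hydrogen. C8 carries O3 as an amide carbonyl oxygen and stands between N9 and C1, with no further substituent. C1 carries O2 as a ketone oxygen and stands between C8 and C4. C4 and C6 share the one carbon-carbon double bond of the ring, and C6 is joined to the furan ring at the furan carbon next to its oxygen. Two bonds break, N9-C8 and C8-C1: these are the two ring bonds at C8, so the ring opens and C8 departs with O3 as carbon monoxide. In that molecule C8-O3 rises to a triple bond. No bond forms between atoms that were apart in the reactant. In the open chain N9-C6 rises to a double bond, C4-C6 drops to a single bond, and C1-C4 rises to a double bond. The chain is new in two units: an imine, with the methyl group on N9 and the furan ring on C6, and a ketene, with C1 doubly bonded to both C4 and O2. On geometries from B3LYP-D3(BJ)/def2-SVP throughout: electronic energies in the gas phase, with barriers from the reactant at its lowest located minimum. 46.4 kcal/mol at B3LYP-D3(BJ)/def2-SVP, 42.1 kcal/mol at B3LYP-D3(BJ)/def2-TZVP: this step's barrier moves by -4.3 kcal/mol between the two. Among the 125 steps of its class computed alike the median move is -5.1 kcal/mol; between -5.6 kcal/mol and -4.6 kcal/mol lie eight of ten: this step lies over the upper end of that span. The barrier at B3LYP-D3(BJ)/def2-SVP with the class's median added came within 0.5 kcal/mol of the barrier at B3LYP-D3(BJ)/def2-TZVP in eight of ten or more of these steps: allow for as much on a next step of the class. For this step the sum did not come within the allowance: 41.3 kcal/mol, 0.8 kcal/mol from its barrier at B3LYP-D3(BJ)/def2-TZVP; taken as it is, the barrier at B3LYP-D3(BJ)/def2-SVP misses that at B3LYP-D3(BJ)/def2-TZVP by 4.3 kcal/mol; this step is itself among the 125 steps counted.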